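Each alkyne carbon of `C[C:2]#[C:7]C`, C2 and C7, bears one methyl group, and the two ends of the alkyne are alike as drawn. In `COC(=O)C[S:1][OH:5]`, S1 carries O5, which holds H5, and a methylene group that links the sulfur to a methyl ester group. The reaction as drawn is `C[C:2]#[C:7]C.COC(=O)C[S:1][OH:5]>>COC(=O)C[S@:1](/[C:7](C)=[CH:2]/C)=[O:5]`. As drawn, from left to right, this step is a syn addition of a sulfenic acid to an alkyne over five centres, giving the vinyl sulfoxide. Two new bonds form, C2-H5 and C7-S1, and O5-H5 breaks: H5 goes from oxygen to one alkyne carbon, and the sulfur binds the other. C2-C7, a triple bond in the alkyne, is a double bond in the product. There, C7 bears S1 beside its methyl group, and C2 bears the former H5 beside its methyl group, with H5 on the same side of the double bond as S1. O5 has no hydrogen and is drawn doubly bonded to S1, which now has three neighbours, C7, O5 and the methylene carbon, and is drawn as a stereocentre. Barriers from the separated molecules, in electronic energy, in the gas phase, on geometries optimised at B3LYP-D3(BJ)/def2-SVP. 11.5 kcal/mol at B3LYP-D3(BJ)/def2-SVP, 12.9 kcal/mol at B3LYP-D3(BJ)/def2-TZVP: this step's barrier moves by +1.4 kcal/mol between the two. Computed alike, 338 steps of its class show a median move of +1.7 kcal/mol; between +1.2 kcal/mol and +2.8 kcal/mol fall eight of ten moves: this step lies inside that span. For a next step computed alike, put the B3LYP-D3(BJ)/def2-TZVP barrier at the B3LYP-D3(BJ)/def2-SVP barrier plus the class's median, allowance 1.1 kcal/mol: it held in eight of ten or more of these steps. With no median added, this step's two barriers, 11.5 kcal/mol and 12.9 kcal/mol, are 1.4 kcal/mol apart; once the median is added the distance is 0.3 kcal/mol (the sum: 13.2 kcal/mol): within the allowance. This step is one of the 338 steps counted.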